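I start from the drawing: `c1ccc([N+:7](=[CH2:5])[O-:9])cc1.FC(F)(F)C[C:2]#[CH:1]>>FC(F)(F)C[C:2]1=[CH:1][CH2:5][N:7](c2ccccc2)[O:9]1`. The forecaster reasoned at once that the carbon-carbon bond should be the more advanced of the two new bonds at the saddle point. The step drawn here, read from left to right, is a 1,3-dipolar cycloaddition of a nitrone to an alkyne. Partner A is `[CH2:5]=[N+:7]([O-:9])c1ccccc1`, which bears C5, N7 and O9, and partner B is `[CH:1]#[C:2]CC(F)(F)F`, which bears C1 and C2.

I read the structures next. C5 is the methylene end, doubly bound to N7. N7 also carries the phenyl ring and O9. C1 is the terminal alkyne carbon. C2 carries the methylene group that leads to the trifluoromethyl group. Two bonds form: C5-C1 and O9-C2. C5-N7 drops to a single bond, and C1-C2 drops from a triple to a double bond. The drawn product holds a ring of five atoms.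

Now the forecaster's grounds. The forecaster mistook C5 for the more nucleophilic terminus, which in a nitrone is the oxygen. It reasoned that C1 should be the more electrophilic and less hindered end. The forecaster concluded that O9-C2 should trail. It expected a shorter forming bond at C5-C1 and a longer one at O9-C2.

The barrier comes next in that reasoning. The forecaster thought the trifluoromethyl group should lower the alkyne orbitals somewhat. It reasoned that the intervening methylene should weaken this effect, so that the barrier would stay close to that of a plain terminal alkyne with an aryl nitrone. The phenyl group should steady the reactant slightly and should add a little to the barrier. The forecaster assumed that the linear alkyne would have to bend on the way up.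

Last comes the look of the saddle point. The forecaster reasoned that the step should release much energy as a pi bond and the dipole give way to two sigma bonds. It concluded that the transition state should come early, with both forming bonds still extended.

I leave the forecast there and open the calculation. I commit to one question at a time. What is the shape of the path? The path has a single stage.

I begin with the carbon-carbon bond. The optimised structure has C5-C1 at 2.19 Å at the transition state. The forecast of 2.15 Å for C5-C1 proved 0.04 Å too short, which counts as a hit.

I go on to the carbon-oxygen bond. The same structure has O9-C2 at 2.21 Å. The forecast of 2.35 Å for O9-C2 proved 0.14 Å too long, which counts as a hit. Next come C5-C1 at 1.50 Å at the product end of the path and O9-C2 at 1.37 Å.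

How far have the bonds come? The bond orders are of Wiberg's kind, in the IAO basis and the charges are IAO charges, at B3LYP-D3(BJ)/def2-SVP. I count a C5-C1 bond order of 0.34 at the transition state and an O9-C2 bond order of 0.25. The bonds already present carry a C5-N7 bond order of 1.38, a C1-C2 bond order of 2.53 and an N7-O9 bond order of 1.23. C5-C1 stands at 33% of its change in bond order, and O9-C2 stands at 24% of its change in bond order. On average the two forming bonds stand at 29% of their change in bond order. The blind forecast that the transition state would be early holds: the saddle point is early.

Now the energy. Here the level is ωB97M-V/def2-TZVP//B3LYP-D3(BJ)/def2-SVP in the gas phase, energies are told in electronic energy and a barrier is measured from the complex of the two partners, save where something else is named. What does it cost to deform the partners? The electronic distortion energy of partner A at B3LYP-D3(BJ)/def2-SVP in the gas phase, 8.8 kcal/mol, and that of partner B, 8.1 kcal/mol, are about the same. Against that cost stands an electronic interaction energy of -13.9 kcal/mol between the two distorted partners at the transition state at B3LYP-D3(BJ)/def2-SVP in the gas phase. The whole step carries a reaction energy that comes to -47.8 kcal/mol in electronic energy between the minima at the two ends of the path at ωB97M-V/def2-TZVP//B3LYP-D3(BJ)/def2-SVP in the gas phase. I note one height in passing: a 3.1 kcal/mol barrier in electronic energy above the separated molecules at B3LYP-D3(BJ)/def2-SVP in the gas phase. The height I came for is a 15.1 kcal/mol barrier in electronic energy above the complex of the two partners at ωB97M-V/def2-TZVP//B3LYP-D3(BJ)/def2-SVP in the gas phase. The blind forecast of 17.0 kcal/mol for the barrier in electronic energy above the complex of the two partners at ωB97M-V/def2-TZVP//B3LYP-D3(BJ)/def2-SVP in the gas phase proved 1.9 kcal/mol too high, which counts as a hit.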